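`N#Cc1cc(Cl)c(N(C[CH:4]=[CH2:3])C(=O)CSC(=O)N2CCCc3cc(Cl)cc(Cl)c32)[c:9]c1`

The bonds to watch are C4-C9 and C3-C4, in the step as drawn: `N#Cc1cc(Cl)c(N(C[CH:4]=[CH2:3])C(=O)CSC(=O)N2CCCc3cc(Cl)cc(Cl)c32)[c:9]c1>>N#Cc1cc(Cl)c2[c:9](c1)[C@H:4]([CH2:3])CN2C(=O)CSC(=O)N1CCCc2cc(Cl)cc(Cl)c21`.

No bond is drawn as breaking. C4-C9 forms between the aryl carbon C9 and the inner alkene carbon C4. C3-C4 becomes single. In kind, the step is a closure of a five-membered ring by an aryl radical on an allyl group.

Which groups sit on or next to these atoms? In the reactant C9 is the radical centre of the aryl ring. Its neighbour in the ring bears the nitrogen, the other neighbour of that carbon bears a chlorine, and the cyano group stands opposite the nitrogen. C4 carries a hydrogen and the methylene that joins the alkene to the nitrogen, and C3 is the terminal methylene. The nitrogen also bears a chain of a carbonyl, a methylene, a sulfur and a second carbonyl, which is bound to the nitrogen of a fused ring system with two chlorines. In the product the radical centre is C3, a methylene hanging on the new ring.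

How far apart do C4 and C9 stand at the saddle point? The optimised structures have C4-C9 at 2.30 Å at the saddle, and C4-C9 measuring 1.52 Å at the product end.

And what of the alkene bond between C3 and C4? The computed structures give C3-C4 of length 1.32 Å at the path's reactant end, C3-C4 measuring 1.34 Å at the saddle and C3-C4 measuring 1.48 Å at the end of the path.

How high is the barrier, and where does the step finish? For the energies, the measure is gas-phase electronic energy, from the minimum on the reactant side. The energies and coordinates come from a neural network potential named OrbMol v2. The calculation finds a barrier that comes to 2.7 kcal/mol. The step closes with a reaction energy of -33.8 kcal/mol between the path's two minima. One initial conformer underlies the barrier. The potential was fitted to ωB97M-V with def2-TZVPD.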